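Start with what you can read off the drawing. In `CCC/[C:8](C)=[S+:7]/[O-:1]`, C8 carries a propyl group and a methyl group and is doubly bonded to S7, and S7 carries O1. S7 has the formal positive charge and O1 the formal negative one. In `C[C:2]#[C:6]C(F)(F)F`, C2 and C6 are joined by a triple bond, with a methyl group on C2 and a trifluoromethyl group on C6. Which atoms must meet? C8 and O1 are the two ends that bond to the alkyne. A five-membered ring closes, with S7 between them.

Now the fork: which way round does the alkyne go? On path 1, C8-C2 and O1-C6 form: `CCC/[C:8](C)=[S+:7]/[O-:1].C[C:2]#[C:6]C(F)(F)F>>CCC[C@:8]1(C)[S:7][O:1][C:6](C(F)(F)F)=[C:2]1C`. On path 2, C8-C6 and O1-C2 form: `CCC/[C:8](C)=[S+:7]/[O-:1].C[C:2]#[C:6]C(F)(F)F>>CCC[C@:8]1(C)[S:7][O:1][C:2](C)=[C:6]1C(F)(F)F`. On either path, C8-S7 drops to a single bond and C2-C6 drops to a double bond. Path 1 gives `CCC[C@:8]1(C)[S:7][O:1][C:6](C(F)(F)F)=[C:2]1C`, with the trifluoromethyl-bearing C6 on O1 and the methyl-bearing C2 on C8. Path 2 gives `CCC[C@]1(C)SOC(C)=C1C(F)(F)F`, with those two carbons swapped.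

What would you say from the structures alone? The forecaster reasoned that C8 would be the nucleophilic end, with its two alkyl groups pushing electron density onto it, but that premise is probably mistaken: in a sulfine like this one, that end is more likely the oxygen. From its premise, the forecaster reasoned that C2 should accept C8 best, since bonding there would put negative character on C6 beside the trifluoromethyl group. The forecaster argued that path 2 would force the trifluoromethyl group and the substituted C8 together, and that this should raise that transition state. The forecaster expected that path 1 would have the lower barrier, by a moderate margin.

A word on the energies first: unless something else is named, an energy here is an electronic energy at ωB97M-V/def2-TZVP on geometries from B3LYP-D3(BJ)/def2-SVP in the gas phase, and a barrier is counted from the separated molecules. On the ordering of the two paths, the blind forecast that path 1 would have the lower barrier does not hold: the barrier in electronic energy above the separated molecules at ωB97M-V/def2-TZVP//B3LYP-D3(BJ)/def2-SVP in the gas phase on path 2, 19.7 kcal/mol, is lower than that on path 1, 24.6 kcal/mol. The blind forecast of 2.5 kcal/mol for the gap by which path 1 would lie below the other, both barriers taken in electronic energy above the separated molecules at ωB97M-V/def2-TZVP//B3LYP-D3(BJ)/def2-SVP in the gas phase, came out 7.4 kcal/mol too large.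

Where does that leave the two paths? The barrier in electronic energy above the separated molecules at ωB97M-V/def2-TZVP//B3LYP-D3(BJ)/def2-SVP in the gas phase of path 2 lies 4.9 kcal/mol below that of path 1. In the calculation, path 2 is favoured over path 1, of the paths computed.

What do the two saddle points look like? On each path the reacting atoms form a ring of five atoms at the transition state. You need one convention before going further: charges are IAO charges and bond orders are Wiberg bond orders in the IAO basis, at B3LYP-D3(BJ)/def2-SVP. How far has each path come? The transition state is early in both paths, and the two paths are about the same in the mean share of their change in bond order that the two forming bonds have made and the synchronicity, all at the transition state.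

So look at what differs, taking the carbons one path at a time. Path 1 shows -0.10 e on C8 at the transition state of path 1, -0.05 e on C2 and -0.04 e on C6. Path 2 shows -0.08 e on C8 at the transition state of path 2, -0.21 e on C6 and 0.11 e on C2. Then the oxygen end: the charge on O1 at the transition state of path 1, -0.67 e, is more positive than that at the transition state of path 2, -0.70 e.

And the two rings once they are closed? The reaction energy in electronic energy between the separate, relaxed molecules of the two sides at ωB97M-V/def2-TZVP//B3LYP-D3(BJ)/def2-SVP in the gas phase on path 1, -46.7 kcal/mol, is higher than that on path 2, -53.3 kcal/mol.

One last question for you: what do the barriers look like at B3LYP-D3(BJ)/def2-SVP? The barrier in electronic energy above the separated molecules at B3LYP-D3(BJ)/def2-SVP in the gas phase on path 2, 9.6 kcal/mol, is lower than that on path 1, 14.8 kcal/mol.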